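Start with what is drawn. One partner, `[OH:8][N:1]1C[CH2:9]1`, is a three-membered ring of two carbons and one nitrogen, and the ring nitrogen N1 carries a hydroxyl group, O8 with H8 on it. C9 is one of the two methylene carbons of that ring and is bonded directly to N1. The other partner, `[H]/[N:2]=[N:3]/N`, is a chain of three nitrogens: N2 at the end carries one hydrogen and is doubly bonded to N3, and N3 carries an amino group. The product, `N[N:3]([NH2:2])[CH2:9]C[N:1]=[O:8]`, is an open chain. To get there, C9-N3 forms and C9-N1 breaks, which opens the small ring. The hydrogen changes owner as well: O8-H8 breaks and N2-H8 forms. N1-O8 rises to a double bond, giving a nitroso end, and N3-N2 drops to a single bond. The reacting atoms N3, C9, N1, O8, H8 and N2 close a ring of six atoms at the transition state.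

What would one expect from these structures alone? The forecaster reasoned that N3 is a poor nucleophile, because it would have to pyramidalise and give up its share of the double bond to N2. The forecaster judged the ring carbon to be only moderately activated. It reasoned that the transition state would have to pay for stretching a carbon-nitrogen bond and for moving a proton between two poorly matched heteroatoms, and so it expected a barrier of corresponding height. The forecaster thought that the hydroxyl proton would turn acidic only once the ring bond had begun to give way. The heavy atoms should therefore move ahead and the proton should trail, so that a path with one saddle point would run in two stages. Within the proton transfer, the forecaster argued that loss of the oxygen-hydrogen bond and gain of the nitrogen-hydrogen bond are one motion and should go together. With a weak nucleophile and a product expected to lie below the reactants, the transition state should be central.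

Now along the path. Two conventions are needed: charges are IAO charges and bond orders are Wiberg bond orders in the IAO basis, and barriers are counted from the complex of the two partners; unless something else is named they are given in electronic energy, in the gas phase, at B3LYP-D3(BJ)/def2-SVP.

The place to look on the way up is the hydrogen between O8 and N2, and beside it the two bonds at C9. The calculation gives that at 26% of the stretch of the path in which the bonds change the electronic energy at B3LYP-D3(BJ)/def2-SVP in the gas phase is 50.9 kcal/mol above the complex of the two partners, with N2-H8 at 1.12 Å (bond order 0.66), C9-N3 at 2.46 Å (0.23), O8-H8 at 1.46 Å (0.23), C9-N1 at 1.98 Å (0.51).

The top is close by: the transition state comes at 34% of the stretch of the path in which the bonds change. On its position: the blind forecast that the transition state would be central does not hold: judged by how far the bond changes have come, the transition state is late.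

How high is the top? The calculation gives a 51.5 kcal/mol barrier in electronic energy above the complex of the two partners at B3LYP-D3(BJ)/def2-SVP in the gas phase. The same geometries give a 61.2 kcal/mol barrier in electronic energy above the complex of the two partners at ωB97M-V/def2-TZVP//B3LYP-D3(BJ)/def2-SVP in the gas phase. On the height: the blind forecast of 35.0 kcal/mol for the barrier in electronic energy above the complex of the two partners at B3LYP-D3(BJ)/def2-SVP in the gas phase came out 16.5 kcal/mol too low.

Next, the sequence at C9 and at the hydrogen. The calculation finds that along the path C9-N3 lags behind N2-H8, and that along the path C9-N3 lags behind C9-N1. On the order of events: the blind forecast that the heavy atoms would move ahead and the proton would trail does not hold. On the two bonds to H8: the blind forecast that the two bonds would change together along the path is left without a verdict here. On the shape of the path: the forecast that the path would run in two stages does not hold: the path has a single stage.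

What remains is the new bond from C9 to N3, and the distance between C9 and N1. The calculation gives that at 99% of the stretch of the path in which the bonds change the electronic energy at B3LYP-D3(BJ)/def2-SVP in the gas phase is 29.4 kcal/mol above the complex of the two partners, with N2-H8 at 1.03 Å (bond order 0.88), C9-N3 at 1.57 Å (0.94), O8-H8 at 1.90 Å (0.04), C9-N1 at 2.31 Å (0.04).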